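Which bonds have to be made and broken in `C[CH3:2].C=[C:4](N)[N:1](C)O>>C[NH:1]O.C=[C:4](N)[CH2:2]C`? C4-C2 and N1-H2 form, while C2-H2 and N1-C4 break. The steps of one class all share one pattern of changing bonds between the same elements; in this step a carbon-carbon bond forms, a hydrogen-nitrogen bond forms, a carbon-hydrogen bond breaks and a carbon-nitrogen bond breaks; the members are steps that start from two molecules, taken from a public data set and computed anew. For the class it counts which bonds change and which of them share an atom, nothing else in the molecules; no member has more than 10 non-hydrogen atoms.

What is the first molecule? `C[CH3:2]` is ethane, two carbons joined by a single bond with three hydrogens on each. C2 is one of these carbons: it bears H2, two further hydrogens and a methyl group.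

What is the second? `C=[C:4](N)[N:1](C)O` is an alkene with a methylene end, and C4 is its other alkene carbon. C4 bears an amino group and N1 as well as the double bond. N1 bears a methyl group and a hydroxy group, and its third bond is the one to C4. Both molecules are neutral.

Which atoms take part in the change? There are four: C2, H2, N1 and C4, two from each molecule. At the saddle point these reacting atoms form a ring of four atoms.

What is new in the products? In `C[NH:1]O`, N1 bears the former H2 in the place of C4. In `C=[C:4](N)[CH2:2]C`, C4 bears C2 in the place of N1, which gives an ethyl group on the alkene carbon beside the amino group.

Electronic energies in the gas phase, barriers from the separated molecules; both levels on geometries from B3LYP-D3(BJ)/def2-SVP.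

Between B3LYP/def2-SVP and B3LYP-D3(BJ)/def2-SVP this step's barrier moves by -6.6 kcal/mol: from 83.4 kcal/mol to 76.8 kcal/mol. Among the 130 steps of its class computed alike the median move is -6.1 kcal/mol; between -7.7 kcal/mol and -4.8 kcal/mol lie eight of ten: this step lies inside that span. In eight of ten or more of these steps the class's median, added to the barrier at B3LYP/def2-SVP, gave the barrier at B3LYP-D3(BJ)/def2-SVP to within 1.6 kcal/mol: on a next step of the class computed alike allow for that much. Two distances for this step: 6.6 kcal/mol between its barriers at B3LYP/def2-SVP and at B3LYP-D3(BJ)/def2-SVP as they stand, 0.5 kcal/mol once the median is added (77.3 kcal/mol): the latter is within the allowance. This step is itself among the 130 steps counted.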